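What could the forecaster see? It had the structures, the bonds that change, the level and the medium. What could it not see? Any number of the calculation. I begin from the same drawing, so I write it down.

`[cH:3]1[c:9](N2CCN(C(=O)Cn3cnc4c3nccc4)CC2)c(NC(=O)c2cccc(Cl)c2)n[cH:1][cH:6]1.[CH3:7]>>C1N([C:9]2[C@@H:3]([CH3:7])[CH:6]=[CH:1]N=C2NC(c2cccc(c2)Cl)=O)CCN(C(Cn2c3c(nc2)cccn3)=O)C1`

In kind, the step is an attack of a small carbon radical at a ring carbon of a six-membered aromatic ring.

I read the drawing step by step. The substrate holds a six-membered ring with one nitrogen. C3 is a ring carbon bearing a hydrogen. C9 sits next to it and carries a piperazine nitrogen. On the right side, C3-C7 forms. C3 now bears the methyl group and its hydrogen. C3-C9 and C6-C3 drop to single bonds, and C1-C6 rises to a double bond. C9 is drawn as the radical centre of the product. That is all the drawing gives me, and I commit to it.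

Now the forecaster's reasoning on the barrier. The forecaster judged the methyl radical almost neutral, with a slight nucleophilic character. It reasoned that the electron-poor pyridine ring should react slightly faster than benzene. It thought that attack opposite the ring nitrogen would help a little, with spin reaching that nitrogen and the amide-bearing carbon, but it was mistaken about that carbon, which is meta to C3: the ring carbons that share the spin are C9 and C6. The forecaster thought the piperazine nitrogen would donate electrons and also help spin on C9, and it concluded that these electronic effects would roughly cancel. Weak attraction between the radical and the large molecule should lower the barrier slightly. The twisted piperazine ring next to C3 should raise it slightly. The forecaster reasoned that the result should stay close to the barriers of methyl adding to simple arenes.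

Then its reasoning on the geometry. The forecaster expected the lost ring stabilisation to offset much of the new bond's strength. It expected an early transition state with a long forming bond. It reasoned that the limited energy release and the high barrier relative to additions to alkenes should put C3-C7 just under the usual value for methyl adding to aromatic carbon.

I turn to the calculation, and one convention comes in here: energies are gas-phase electronic energy, counted from the separated molecules. The neural network potential OrbMol v2 yielded the energies and geometries.

How high is the step? The calculation puts it at a 9.0 kcal/mol barrier. The blind guess of 8.5 kcal/mol for the barrier proved 0.5 kcal/mol too low. One initial conformer lies behind the barrier.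

What about the balance of the two sides? Here I write down a reaction energy of -20.5 kcal/mol between the separate, relaxed molecules of both sides.

Now the ring bonds, one picture at a time. The substrate has C3-C9 of length 1.40 Å at the start of the path, C6-C3 at 1.38 Å at the path's start and C1-C6 at 1.39 Å at the reactant end of the path. The next picture has C3-C9 of length 1.42 Å at the saddle, C6-C3 at 1.41 Å at the saddle point and C1-C6 at 1.37 Å at the transition state. The product has C3-C9 measuring 1.50 Å at the product end of the path, C6-C3 at 1.51 Å at the product end of the path and C1-C6 at 1.34 Å in the path's last minimum.

That leaves the new bond. The product carries C3-C7 of length 1.54 Å at the path's end. The computed saddle point shows C3-C7 of length 2.21 Å in the transition structure. The forecast of 2.29 Å for C3-C7 came out 0.08 Å too long. The potential was built to copy ωB97M-V/def2-TZVPD. One shift fitted to DFT on similar steps raised the energy of the separated reactants by four tenths of a kcal/mol.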